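`C[Si](C)(C)[C:1]#[N+:3][O-:6].CO[C:7]#[CH:9]>>CO[c:7]1[c:1]([Si](C)(C)C)[n:3][o:6][cH:9]1`

`CC(C)[C:1]#[N+:3][O-:6].CO[C:7]#[CH:9]>>CO[c:7]1[c:1](C(C)C)[n:3][o:6][cH:9]1`

The pair shown is made of two reactions of a single class: each time, from left to right as drawn, a 1,3-dipolar cycloaddition of a nitrile oxide to an alkyne.

Both reactions use the same alkyne on the left-hand side: C7 carries a methoxy group, C9 a hydrogen, with a triple bond between them. Beside it stands a nitrile oxide, a chain of C1, N3 and O6 with a triple bond C1-N3, a positive formal charge on N3 and a negative one on O6. On the right-hand side of each reaction stands one molecule, an isoxazole: a five-membered ring running C1, N3, O6, C9, C7 and back to C1. The right-hand side has two bonds that the left-hand side lacks: C1-C7 forms and O6-C9 forms, and these two close the ring. The triple bonds C1-N3 and C7-C9 are gone; each of these pairs of atoms is now joined by a ring bond, and the formal charges on N3 and O6 are gone too. The one group that changes is the group on C1: trimethylsilyl in the trimethylsilyl member, bonded through silicon, and isopropyl in the isopropyl member, bonded through its central carbon. On both sides of each reaction it is bonded directly to C1, an atom whose bonds change.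

The four reaction energies are computed at B3LYP-D3(BJ)/def2-SVP for the gas phase; right-hand side less left-hand side, taken between the separate, relaxed molecules of the two sides: that is either member's reaction energy; reaction energies are ranked with their signs, the more negative being the lower, and not ranked at 1.0 kcal/mol or less apart; neither kind of energy has structures of its own: structures and harmonic frequencies are those of B3LYP-D3(BJ)/def2-SVP; the zero-point-corrected energy of a molecule is its electronic energy together with what its harmonic vibrations hold at absolute zero.

In electronic energy the trimethylsilyl member shows a reaction energy of -71.9 kcal/mol, the isopropyl member one of -85.3 kcal/mol; the isopropyl member's reaction energy is the lower of the two, by 13.4 kcal/mol.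

The trimethylsilyl member's reaction energy in the zero-point-corrected energy amounts to -67.7 kcal/mol, the isopropyl member's to -80.3 kcal/mol: the isopropyl member is lower in reaction energy by 12.6 kcal/mol.

Subtracting the trimethylsilyl member's reaction energy from the isopropyl member's gives the energy of a formal exchange: the isopropyl member's reaction forwards, the trimethylsilyl member's backwards.

As the kind of energy changes, the trimethylsilyl member's reaction energy shifts by +4.2 kcal/mol, the isopropyl member's by +5.0 kcal/mol: the difference goes from -13.4 kcal/mol to -12.6 kcal/mol, a change of 0.8 kcal/mol.

Within the class (245 counted pairs from 172 reactions), a reaction energy shifts by 4.8 kcal/mol in the median, a difference by 0.2 kcal/mol (sizes only); eight in ten differences change by 0.4 kcal/mol at most; a lower member can be named in electronic energy in 156 pairs: in the zero-point-corrected energy the same member is lower in 152, the other in none, and the call is too close in 4; the pairs counted for the class include this pair.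

Looking ahead to the next pair of this class, no correction is applied: the difference in electronic energy is taken over in the zero-point-corrected energy, and eight times out of ten that misses by 0.4 kcal/mol or less; in 152 of the 156 ranked pairs the lower member stays the same; single reaction energies are shifted at least twice as much, 4.8 kcal/mol against 0.2 kcal/mol in the median; what is measured is the change of the kind of energy, not the error of the harmonic treatment.

For this pair the rule is off by 0.8 kcal/mol, a miss outside the 0.4 kcal/mol that covers eight pairs in ten; the ranking is the same both times: the isopropyl member lies lower in electronic energy and in the zero-point-corrected energy.

How often such an estimate holds was counted on some computed cases of the class; for further cases it may hold less often.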